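Look at the open chain `C/[CH:7]=[C:8](C)\[C:1](O)=[C:6](/N)O` and read the groups off the reacting atoms with me. C7 carries a hydrogen and a methyl group. C8 carries a methyl group. C1 bears a hydroxyl group, and C6, at the other end, bears both an amino group and a hydroxyl group. The four carbons run C7, C8, C1, C6, with double bonds drawn at both ends of the chain and a single bond in the middle.

What has to happen to reach `C[CH:7]1[C:6](N)(O)[C:1](O)=[C:8]1C`? The two chain ends join: C6-C7 forms. C1-C6 drops to a single bond, C8-C7 drops to a single bond, and C1-C8 rises to a double bond. The product as drawn is a ring of four carbons, a cyclobutene with the amino and hydroxyl groups still on C6. At the saddle point the reacting atoms form a ring of four atoms.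

Now you need an energy, and with it a convention: energies are given in electronic energy at B3LYP-D3(BJ)/def2-SVP in the gas phase, unless something else is named, and a barrier is counted from the minimum at the reactant end of the path. The saddle point and the minima on both sides were optimised at that level, and every other level is a single point on those structures.

Two questions are open. How high is the climb to the saddle point at each level? And by how much does the number move when you leave the level of the geometries?

Take the barriers level by level: the barrier in electronic energy above the minimum at the reactant end of the path in the gas phase, always with the saddle point and the minima on both sides as optimised at B3LYP-D3(BJ)/def2-SVP, comes to 43.6 kcal/mol at B3LYP-D3(BJ)/def2-SVP, 43.9 kcal/mol at B3LYP/def2-SVP, 47.5 kcal/mol at M06-2X/def2-TZVP and 45.6 kcal/mol at ωB97M-V/def2-TZVP.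

What about the ring closure from end to end? For the geometry's own level the calculation finds a reaction energy in electronic energy between the minima at the two ends of the path at B3LYP-D3(BJ)/def2-SVP in the gas phase that comes to 13.8 kcal/mol. Next to it stands a reaction energy in electronic energy between the minima at the two ends of the path at B3LYP/def2-SVP//B3LYP-D3(BJ)/def2-SVP in the gas phase that comes to 13.3 kcal/mol. Go on to the third level and you get a reaction energy in electronic energy between the minima at the two ends of the path at M06-2X/def2-TZVP//B3LYP-D3(BJ)/def2-SVP in the gas phase that comes to 11.5 kcal/mol. The fourth level yields a reaction energy in electronic energy between the minima at the two ends of the path at ωB97M-V/def2-TZVP//B3LYP-D3(BJ)/def2-SVP in the gas phase that comes to 9.0 kcal/mol.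

Now the shifts, in the same order. On the dispersion term, at B3LYP-D3(BJ)/def2-SVP, in electronic energy, the D3(BJ) dispersion term moves the barrier, counted from the minimum at the reactant end of the path, by 0.3 kcal/mol, which counts as about the same. Then, in electronic energy in the gas phase, the change from B3LYP-D3(BJ)/def2-SVP to M06-2X/def2-TZVP//B3LYP-D3(BJ)/def2-SVP raises the barrier, counted from the minimum at the reactant end of the path, by 3.9 kcal/mol. And finally, in electronic energy in the gas phase, the change from B3LYP-D3(BJ)/def2-SVP to ωB97M-V/def2-TZVP//B3LYP-D3(BJ)/def2-SVP raises the barrier, counted from the minimum at the reactant end of the path, by 2.0 kcal/mol.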